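The question is how high the barrier of the step below stands at each level of theory, and how far that number differs from level to level.

In `C[C:4]1(C)[S:8][CH:1]=[CH:5][CH:3]=[C:6]1C1CC1>>C[C:4](C)=[C:6](C1CC1)/[CH:3]=[CH:5]\[CH:1]=[S:8]`, C4 carries two methyl groups and is bonded to S8 and C6, C6 carries the cyclopropyl group, and C1 bears a single hydrogen and is bonded to S8 and C5. The ring on the left holds six atoms: S8, C1, C5, C3, C6 and C4. Reading the two sides against each other, S8-C4 breaks. S8-C1 rises to a double bond, as do C4-C6 and C3-C5, while C6-C3 drops to a single bond, and so does C5-C1. As drawn, from left to right, this step is a six-electron ring opening of a 2H-thiopyran, in which the bond from sulfur to the saturated ring carbon breaks, to an open-chain thiocarbonyl compound with a cis middle double bond.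

The saddle point of this step and the minima on both sides were optimised at B3LYP-D3(BJ)/def2-SVP, and each of the other levels is a single point on those geometries. What does going from the geometry's own level to each of the others do to the barrier? How high does the barrier then stand at each, and what reaction energy belongs to each? One convention covers the energies that come: unless something else is named, an energy here is an electronic energy at B3LYP-D3(BJ)/def2-SVP in the gas phase and a barrier is counted from the reactant at its lowest located minimum.

The shifts come level by level. With B3LYP-D3(BJ)/def2-SVP as the reference, M06-2X/def2-TZVP//B3LYP-D3(BJ)/def2-SVP gives a barrier, counted from the reactant at its lowest located minimum, that is 7.2 kcal/mol higher, in electronic energy in the gas phase. At the second single point, with B3LYP-D3(BJ)/def2-SVP as the reference, PBE0-D3(BJ)/def2-TZVP//B3LYP-D3(BJ)/def2-SVP gives a barrier, counted from the reactant at its lowest located minimum, that is 5.4 kcal/mol higher, in electronic energy in the gas phase. At the third single point, with B3LYP-D3(BJ)/def2-SVP as the reference, ωB97M-V/def2-TZVP//B3LYP-D3(BJ)/def2-SVP gives a barrier, counted from the reactant at its lowest located minimum, that is 8.3 kcal/mol higher, in electronic energy in the gas phase. At the fourth single point, with B3LYP-D3(BJ)/def2-SVP as the reference, ωB97X-D/def2-TZVP//B3LYP-D3(BJ)/def2-SVP gives a barrier, counted from the reactant at its lowest located minimum, that is 6.9 kcal/mol higher, in electronic energy in the gas phase.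

For the barriers themselves, on the geometries optimised at B3LYP-D3(BJ)/def2-SVP, the saddle point's and those of the minima on both sides, the barrier in electronic energy above the reactant at its lowest located minimum in the gas phase comes to 23.8 kcal/mol at B3LYP-D3(BJ)/def2-SVP, 31.0 kcal/mol at M06-2X/def2-TZVP, 29.2 kcal/mol at PBE0-D3(BJ)/def2-TZVP, 32.1 kcal/mol at ωB97M-V/def2-TZVP and 30.7 kcal/mol at ωB97X-D/def2-TZVP.

The last question concerns the product end of the path, the open-chain thiocarbonyl compound. The step carries a 17.1 kcal/mol reaction energy in electronic energy between the reactant and the product, each at its lowest located minimum at B3LYP-D3(BJ)/def2-SVP in the gas phase. Next stands a 19.7 kcal/mol reaction energy in electronic energy between the reactant and the product, each at its lowest located minimum at M06-2X/def2-TZVP//B3LYP-D3(BJ)/def2-SVP in the gas phase. Then comes a 21.1 kcal/mol reaction energy in electronic energy between the reactant and the product, each at its lowest located minimum at PBE0-D3(BJ)/def2-TZVP//B3LYP-D3(BJ)/def2-SVP in the gas phase. After it stands a 21.0 kcal/mol reaction energy in electronic energy between the reactant and the product, each at its lowest located minimum at ωB97M-V/def2-TZVP//B3LYP-D3(BJ)/def2-SVP in the gas phase. The series closes with an 18.7 kcal/mol reaction energy in electronic energy between the reactant and the product, each at its lowest located minimum at ωB97X-D/def2-TZVP//B3LYP-D3(BJ)/def2-SVP in the gas phase.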